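Which groups sit on or next to the reacting atoms of this step, `C[C:8](=O)[NH:2][CH2:7]C>>[H]/[N:2]=[CH:7]\C.C[CH:8]=O`? The reactant `C[CH2:7][NH:2][C:8](C)=O` is a secondary amide. Its nitrogen, N2, carries one hydrogen and two carbons: C8, the carbonyl carbon, and C7, a methylene carbon. C8 bears the carbonyl oxygen and a methyl group. C7 bears a methyl group and two hydrogens, and one of these two is H7. No atom in the molecule carries a formal charge.

Steps of two public data sets, computed anew, with the same pattern of forming, breaking and order-changing bonds between the same elements make up its class.

Which bonds of the reactant are lost? Two bonds break: C7-H7, a bond between the methylene carbon and its hydrogen, and N2-C8, the bond between the amide nitrogen and the carbonyl carbon. With N2-C8 gone, one molecule becomes two. The carbonyl oxygen, both methyl groups and the hydrogen on N2 stay attached to the atoms that carried them in the reactant.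

Which atoms take part in the ring at the saddle point? The reacting atoms form a ring of four atoms there, and going round it they are C7, H7, C8 and N2. H7 changes partner, passing from C7 to C8.

What is new in the two products? C8-H7 forms, and C8 now bears the former H7 where it bore N2: this fragment is acetaldehyde, `C[CH:8]=O`. C7-N2 rises to a double bond, and the fragment that carries it is an imine, `[H]/[N:2]=[CH:7]\C`, with one hydrogen left on C7.

Counted from the minimum at the reactant end of the path: electronic energies, gas phase, geometries from B3LYP-D3(BJ)/def2-SVP throughout.

This step's barrier is 89.5 kcal/mol at B3LYP/def2-SVP and 88.8 kcal/mol at B3LYP-D3(BJ)/def2-SVP: it moves by -0.7 kcal/mol. Eight of ten of the 86 steps of its class computed alike show a move between -0.7 kcal/mol and +0.2 kcal/mol, with a median of -0.3 kcal/mol: this step lies at the lower edge of that span. A small median move, -0.3 kcal/mol: what counts on a next step of this class computed alike is the allowance, 0.5 kcal/mol around the barrier at B3LYP/def2-SVP with the median added: it held in eight of ten or more of these steps. For this step the sum is 89.2 kcal/mol and the barrier at B3LYP-D3(BJ)/def2-SVP 88.8 kcal/mol: 0.4 kcal/mol apart, within the allowance; with nothing added the two barriers lie 0.7 kcal/mol apart; this step is itself among the 86 steps counted.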